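`C[Si](C)(C)C[CH2:5][CH2:8][O:4][CH:3]=[O:1]`

The bonds to track are H5-O1, H5-C5 and C8-O4, with their heavy atoms labelled in `C[Si](C)(C)C[CH2:5][CH2:8][O:4][CH:3]=[O:1]>>C[Si](C)(C)C[CH:5]=[CH2:8].[O:4]=[CH:3][OH:1]`. The step drawn here, read from left to right, is an ester pyrolysis (syn elimination of an acid from a carboxylic or carbonic ester).

Of those three bonds, one forms and two break: H5-O1 is new on the product side, while H5-C5 and C8-O4 are gone there. The reactant, `C[Si](C)(C)C[CH2:5][CH2:8][O:4][CH:3]=[O:1]`, is the formate ester of a three-carbon chain with a trimethylsilyl group at the chain's other end. O4 is the ester oxygen on C8, and O1 is the carbonyl oxygen on C3. The product side holds two molecules: allyltrimethylsilane, `[CH2:8]=[CH:5]C[Si](C)(C)C`, and formic acid, `[O:4]=[CH:3][OH:1]`. H5 is bonded to C5 on the left and to O1 on the right. C5-C8 rises to a double bond, the alkene of the silane, and C8 is a methylene end there. O4-C3 rises to a double bond and C3-O1 drops to a single bond. The ester oxygen O4 is therefore the carbonyl oxygen of the acid, and the carbonyl oxygen O1 is its hydroxyl oxygen. At the transition state, H5, C5, C8, O4, C3 and O1 form a ring of six atoms. Of the reacting carbons, C5 bears the trimethylsilylmethyl group, and C3 has only a hydrogen as its substituent.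

Energies, geometries and harmonic frequencies alike come from B3LYP-D3(BJ)/def2-SVP, gas phase; both reaction energies are differences between the separate, relaxed molecules of the two sides, product side less reactant side; in this class one molecule becomes two. For this step the calculation gives a reaction energy of 19.1 kcal/mol in electronic energy and of 15.3 kcal/mol with zero-point energy: its correction is -3.8 kcal/mol. Zero-point energy is what vibrations hold even at absolute zero; one molecule ends as two, so some vibrations have turned into free motion, and the product side holds less zero-point energy. Over all 8,144 computed steps in which one molecule becomes two, whatever their class, none larger than 24 non-hydrogen atoms, the corrections centre on a median of -3.8 kcal/mol, with four in five between -5.0 kcal/mol and -2.4 kcal/mol; for any such step of a class not counted here: take 3.8 kcal/mol off its electronic reaction energy; margin 1.4 kcal/mol. The 226 steps counted for this class have their median correction at -3.0 kcal/mol, and four in five of the corrections lie between -3.5 kcal/mol and -2.4 kcal/mol; the step told here stands under that range. To estimate the reaction energy with zero-point energy of a further step of this class, take 3.0 kcal/mol off its electronic reaction energy and allow 0.6 kcal/mol, as far as that range reaches from the median; it is the correction's spread that the margin measures: how accurate the reaction energy is at this level is another matter. For this step the coarser estimate, 15.3 kcal/mol, meets the computed value to the tenth. By the class's median, 19.1 kcal/mol less 3.0 kcal/mol, the estimate for this step is 16.1 kcal/mol: a gap of 0.8 kcal/mol to the computed 15.3 kcal/mol, outside the class's margin of 0.6 kcal/mol; on this step the rule by the count of molecules is the closer of the two.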